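`O=[S@@:3]1[O:7][CH2:8][CH:5]=[CH:6][C@H:4]1c1ccco1`

C4-S3 and C8-O7 are the two bonds that have to break in `O=[S@@:3]1[O:7][CH2:8][CH:5]=[CH:6][C@H:4]1c1ccco1>>O=[S:3]=[O:7].c1coc(/[CH:4]=[CH:6]\[CH:5]=[CH2:8])c1`. No bond forms between atoms that start apart, and that is the thing I check straight away on any scheme. The remaining changes on the drawing lie between atoms already joined. The starting material, `O=[S@@:3]1[O:7][CH2:8][CH:5]=[CH:6][C@H:4]1c1ccco1`, holds a ring of six atoms: S3, O7, C8, C5, C6 and C4, in that order, with C4 joined back to S3. One product is sulfur dioxide, `O=[S:3]=[O:7]`, made up of S3, O7 and the oxygen already doubly bonded to S3. The other is the open-chain diene `[CH2:8]=[CH:5]/[CH:6]=[CH:4]\c1ccco1`, which keeps the four carbons C4, C6, C5 and C8 in one chain.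

As drawn, from left to right, this step is a retro-hetero-Diels-Alder loss of sulfur dioxide from a sultine to a diene.

I walk round the ring from the sulfur, the way I push arrows on a scheme. In the starting material S3 carries three neighbours: the ring oxygen O7, the doubly bonded oxygen outside the ring, and C4. With C4-S3 broken, S3 keeps its two oxygens. O7-S3 rises to a double bond, and the drawing of sulfur dioxide shows just that. With C8-O7 broken, O7 stays on the sulfur and C8 becomes the methylene end of the diene. C5-C8 rises to a double bond. C6-C5, the one carbon-carbon double bond of the ring, drops to a single bond. C4-C6 rises to a double bond, drawn with the furan ring and C5 on the same side.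

Now for what sits on the reacting atoms. C4 bears a hydrogen and a furan ring, attached through the furan carbon next to the furan oxygen. That ring is drawn the same on both sides of the arrow, and its bond to C4 stays in place. C8 is a methylene group with two hydrogens. C5 and C6 each bear one hydrogen. So the furan ring is the single substituent on the carbon chain, and it stands on the carbon that parts from sulfur, while the carbon that parts from oxygen carries hydrogens alone. S3 and C4 are both stereocentres in the starting material, and neither stays a stereocentre in the products.

Between the two ends stands a saddle point at which the reacting atoms form a ring of six atoms, endo in shape.

How far a bond has come means the share that it has made of its change in Wiberg bond order between the path's two ends; energies are electronic, at B3LYP-D3(BJ)/def2-SVP, in the gas phase, counted from the minimum at the reactant end of the path. The step has a barrier of 21.1 kcal/mol and a reaction energy of +6.4 kcal/mol. The saddle point has C4-S3 at 2.41 Å (bond order 0.32) and C8-O7 at 1.89 Å (bond order 0.46). At the saddle point the two breaking bonds have come 56% of their way on the mean; its class, 276 steps computed alike, has a median of 55%, with eight of ten from 53% to 57%: this step lies at the upper edge of that span, within a point of its end. Of these steps the half with a reaction energy of +7.3 kcal/mol or under has its saddle points at a median of 54%, the other half at 56%: in this class the bonds have come less far at the saddle points of the less uphill steps; this step is of the less uphill half. Its class beside two others computed alike, in the order of their median reaction energies; each gives that median and the median of how far the bonds have come at the saddle points: a 1,3-dipolar cycloaddition of a nitrile ylide to an imine, 35 steps: -56.2 kcal/mol, 26%; a 1,3-dipolar cycloaddition of a diazo compound to a carbonyl group, 71 steps: -10.6 kcal/mol, 42%; this step's class, 276 steps: +7.3 kcal/mol, 55%. A next step of this step's class has 2 points to allow for around the class's median: eight of ten or more of its steps keep within that; less far the less uphill that next step is.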